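`Br[c:9]1o[cH:6][cH:1][cH:8]1.COC(=O)[C:4](F)=[CH2:7]>>COC(=O)[C@@:4]1(F)[C@@:9]2(Br)O[C@H:6]([CH:1]=[CH:8]2)[CH2:7]1`

`Br[c:9]1o[cH:6][cH:1][cH:8]1.COC(=O)[C:4](Br)=[CH2:7]>>COC(=O)[C@@:4]1(Br)[C@@:9]2(Br)O[C@H:6]([CH:1]=[CH:8]2)[CH2:7]1`

The pair shown is made of two reactions of a single class: from left to right as drawn, a Diels-Alder reaction each time.

In the fluoro member and the bromo member alike, the left-hand side holds the same furan ring, with a bromine atom on C9 and a hydrogen atom on C6, and an alkene whose C4 carries a methyl ester group and whose C7 is a methylene end. The right-hand side of each reaction is a single molecule, an oxygen-bridged bicycle. Two bonds form, C9-C4 and C6-C7, and they close a carbocycle of six atoms: C4, C9, C8, C1, C6 and C7. The ring oxygen now bridges C9 and C6. C9-C8, C1-C6 and C4-C7 each drop to a single bond, and C8-C1 rises to a double bond. Every atom of the left-hand side stands on the right-hand side. The one group that is changed stands on C4: a fluorine atom in the fluoro member, a bromine atom in the bromo member. On the left-hand side this group sits on C4 of the alkene double bond, an atom whose bonds change. On the right-hand side it sits on that same atom, now a ring carbon bonded to C9 and C7.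

A reaction energy is, for both members, the difference between the separate, relaxed molecules of the two sides, left-hand side subtracted from right-hand side; the four reaction energies are electronic energies, computed for the gas phase; the structures of reactants and products were optimised once, at B3LYP-D3(BJ)/def2-SVP, and both levels use them; reaction energies are ranked with their signs, the more negative being the lower, and not ranked at 1.0 kcal/mol or less apart.

At M06-2X/def2-TZVP the reaction energy of the fluoro member is -11.6 kcal/mol and that of the bromo member -9.8 kcal/mol; the fluoro member's reaction energy is the lower of the two, by 1.8 kcal/mol.

The fluoro member has a reaction energy of -15.8 kcal/mol at ωB97M-V/def2-TZVP, the bromo member one of -14.6 kcal/mol: the fluoro member is lower in reaction energy by 1.2 kcal/mol.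

The difference, the bromo member's reaction energy less the fluoro member's, is what a formal exchange would cost or give: the bromo member's reaction forwards together with the fluoro member's backwards.

The shifts from M06-2X/def2-TZVP to ωB97M-V/def2-TZVP are -4.2 kcal/mol (the fluoro member) and -4.8 kcal/mol (the bromo member); that takes the difference from +1.8 kcal/mol to +1.2 kcal/mol: a change of 0.6 kcal/mol.

Within the class (3,579 counted pairs from 3,823 reactions), this change of level shifts a reaction energy by 2.6 kcal/mol and the difference within a pair by 0.2 kcal/mol, median sizes; in eight pairs out of ten the difference changes by at most 0.4 kcal/mol; ranking is possible at M06-2X/def2-TZVP for 2,149 pairs: at ωB97M-V/def2-TZVP the ranking comes out the same in 2,058, opposite in none, too close to call in 91; this pair is part of that count.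

On a further pair from this class, take the difference at ωB97M-V/def2-TZVP to be its value at M06-2X/def2-TZVP: within 0.4 kcal/mol of that value eight times out of ten; the lower member stays the lower in 2,058 of 2,149 pairs that can be ranked; the 0.2 kcal/mol of a difference compares with 2.6 kcal/mol for a reaction energy on its own: at least double; the counts compare one setting with the other and give no verdict on either level.

For this pair the rule is off by 0.6 kcal/mol, a miss outside the 0.4 kcal/mol that covers eight pairs in ten; the fluoro member stays the lower member, at M06-2X/def2-TZVP and at ωB97M-V/def2-TZVP.

How often such an estimate holds was counted on some computed cases of the class; for further cases it may hold less often.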